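In `CC(C)(C)c1c[n:1][c:9]([N:6]=[N+:8]=[N-:5])s1>>CC(C)(C)c1c[n:1]2[c:9](s1)[n:6][n:8][n:5]2`, the azido group, the chain N6, N8, N5, stands on C9 of a five-membered thiazole ring, and C9 has the ring nitrogen N1 and the ring sulfur as its two ring neighbours. The step drawn here, read from left to right, is an azide-tetrazole ring closure. A tert-butyl group sits on the ring carbon that is bonded to sulfur, and the remaining ring carbon, which bears hydrogen, links that carbon to N1. In the reactant, N1 has two ring bonds and no substituent. N5, the terminal nitrogen of the azido group, carries the formal negative charge, N8 carries the formal positive charge, and N6 is the nitrogen attached to C9. One bond forms, N1-N5. C9-N6, a single bond in the reactant as drawn, gains double-bond character, and N1-C9 and N6-N8 each drop to a single bond in the Kekulé drawing of the product. The product carries no formal charges. Its atoms N1, C9, N6, N8 and N5 make up a new five-membered tetrazole ring, which shares N1-C9 with the thiazole ring. Every structure stays as optimised in the gas phase; a solvent model changes the energy alone; the barriers told here are electronic energies, all at B3LYP-D3(BJ)/def2-SVP; each barrier stands above the reactant at its lowest located minimum. This step's barrier is 23.5 kcal/mol in the gas phase and 23.0 kcal/mol in a conductor-like polarizable continuum model of toluene; that makes a shift of -0.5 kcal/mol. Looking at all 414 counted steps of this class, the median shift of the barrier is -0.6 kcal/mol; eight of ten lie between -0.9 kcal/mol and -0.2 kcal/mol; this step, itself counted, lies within that span. For a further step that belongs to this class, take 0.6 kcal/mol off the value in the gas phase, and the result estimates that step's barrier in the conductor-like model of toluene, plus or minus 0.4 kcal/mol, the span's greatest distance from the median; the margin is on the shift alone, not on how true the continuum model is; at 0.4 kcal/mol the margin is over half of the median's 0.6 kcal/mol: the rule says which way the barrier shifts rather than how far. Taking this step as the case, 23.5 kcal/mol less 0.6 kcal/mol is 22.9 kcal/mol; in the conductor-like model of toluene the calculation finds 23.0 kcal/mol; the two lie 0.1 kcal/mol apart, inside the margin; had nothing been taken off, 0.5 kcal/mol would lie between the two.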